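Can you take me through how this aryl isocyanide becomes its nitrile, and how high the barrier is?

Gladly. Let us start from the drawing, `Fc1cc(F)cc(-c2cc[c:1]([N+:9]#[C-:2])cc2)c1>>Fc1cc(F)cc(-c2cc[c:1]([C:2]#[N:9])cc2)c1`, and read it group by group. On the left side, C1 is a carbon of a benzene ring, and it carries N9, the nitrogen of an isocyano group. N9 is bonded to C1 on one side and to C2 on the other, with a triple bond to C2. N9 bears the formal positive charge and C2 the formal negative one, and C2 is the terminal atom, with no further substituent. The two ring positions next to C1 carry hydrogen atoms. Across the ring from C1, in the para position, stands the second aryl group. That group is a benzene ring with fluorine atoms at both meta positions, counted from the bond that joins the two rings.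

Now the right side. The skeleton of the two rings is unchanged, with the same two fluorine atoms in the same places. C1 now carries C2, C2 is triply bonded to N9, and N9 is the terminal atom. This is a cyano group, and neither of its atoms bears a formal charge. The formula is the same on both sides, so the reaction is an isomerisation: the two-atom group stays on the same ring carbon and ends up turned end for end. Only two bonds change as drawn. C1-N9 breaks and C1-C2 forms, in the same step, and a triple bond is drawn between the two atoms of the group on both sides. No other atom of the molecule changes its partners.

Energies are electronic, at B3LYP-D3(BJ)/def2-SVP; the barrier is counted from the minimum at the reactant end of the path; each number in a solvent rests on single points at the gas-phase geometries and is set against the gas phase; 0.5 kcal/mol or less counts as about the same. The calculation finds a barrier of 42.1 kcal/mol in the gas phase. The conductor-like model raises the barrier by 0.2 kcal/mol in acetonitrile and raises it by 0.1 kcal/mol in toluene: both count as about the same as in the gas phase. SMD lowers the barrier by 0.6 kcal/mol in acetonitrile and lowers it by 0.4 kcal/mol in toluene: the second counts as about the same as in the gas phase. For acetonitrile SMD leaves the barrier 0.8 kcal/mol below the conductor-like model's, the larger of the two gaps between the models. The charges are IAO charges. The labelled atoms are, as drawn, the ring carbon C1 and the nitrogen N9 and terminal carbon C2 of the isocyano group, and at them C1-N9 breaks and C1-C2 forms. The labelled atoms bear about as much charge, whatever its sign, at the transition state as at the reactant end of the path. Take 100 steps computed alike whose labelled atoms bear about as much charge, signs aside, at the transition state: acetonitrile in the conductor-like model lowers the barrier in 48 of them, leaves it about the same in 35 and raises it in 17; this step is among the 35 with about the same barrier; in SMD acetonitrile lowers this step's barrier.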